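`CC(=O)[CH:7]=[N+:3]=[N-:9].COC[C:5](C)=[S:4]`

The ring where the bonds change has five atoms: C7, N3, N9, C5 and S4. I write the step out: `CC(=O)[CH:7]=[N+:3]=[N-:9].COC[C:5](C)=[S:4]>>COC[C@@:5]1(C)[N:9]=[N:3][C@H:7](C(C)=O)[S:4]1`. I read the two partners. C7 carries a carbonyl group and one hydrogen, and it opens the chain C7, N3, N9. C5 carries a methyl group and a methoxymethyl group, and it holds S4 by a double bond. As drawn, from left to right, this step is a 1,3-dipolar cycloaddition of a diazo compound to a thiocarbonyl group. Two bonds form: C7-S4 and N9-C5. C7-N3 drops to a single bond, and so does S4-C5. That gives the ring of `COC[C@@]1(C)N=N[C@H](C(C)=O)S1`.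

How high is the saddle point? And which number do I call the barrier, when the kind of energy, the level and the medium can each change? I fix my convention: barriers are counted from the separated molecules; unless something else is named they are given in electronic energy, in the gas phase, at ωB97M-V/def2-TZVP//B3LYP-D3(BJ)/def2-SVP. I begin with the bare electronic energy and get a 9.7 kcal/mol barrier in electronic energy above the separated molecules at ωB97M-V/def2-TZVP//B3LYP-D3(BJ)/def2-SVP in the gas phase.

Now I walk through the kinds of energy. Zero-point energy comes next, with an 11.0 kcal/mol barrier in electronic energy with zero-point energy above the separated molecules at ωB97M-V/def2-TZVP//B3LYP-D3(BJ)/def2-SVP in the gas phase. Enthalpy brings a 10.4 kcal/mol barrier in enthalpy above the separated molecules at ωB97M-V/def2-TZVP//B3LYP-D3(BJ)/def2-SVP in the gas phase. For free energy I write down a 24.5 kcal/mol barrier in free energy (harmonic, 1 atm) above the separated molecules at ωB97M-V/def2-TZVP//B3LYP-D3(BJ)/def2-SVP in the gas phase. The treatment of low modes after Grimme gives each vibration an entropy between that of a harmonic oscillator and that of a free rotor, nearer the rotor the softer the vibration, and it keeps zero-point energy and enthalpy harmonic. With that treatment I have a 24.9 kcal/mol barrier in free energy (low modes after Grimme, 1 atm) above the separated molecules at ωB97M-V/def2-TZVP//B3LYP-D3(BJ)/def2-SVP in the gas phase. Then I switch the standard state and note a 22.6 kcal/mol barrier in free energy (harmonic, 1 M) above the separated molecules at ωB97M-V/def2-TZVP//B3LYP-D3(BJ)/def2-SVP in the gas phase. The same switch with the softened modes leaves a 23.0 kcal/mol barrier in free energy (low modes after Grimme, 1 M) above the separated molecules at ωB97M-V/def2-TZVP//B3LYP-D3(BJ)/def2-SVP in the gas phase.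

Now the level. I hold the structures and change only the method: keeping the structures of the saddle point and of the minima on both sides as B3LYP-D3(BJ)/def2-SVP gave them, the barrier in electronic energy above the separated molecules in the gas phase is 4.7 kcal/mol at B3LYP-D3(BJ)/def2-SVP, 10.7 kcal/mol at M06-2X/def2-TZVP, 11.5 kcal/mol at ωB97X-D/6-311+G(d,p) and 9.7 kcal/mol at ωB97M-V/def2-TZVP. I take the shifts one at a time. Set against B3LYP-D3(BJ)/def2-SVP, M06-2X/def2-TZVP//B3LYP-D3(BJ)/def2-SVP raises the barrier, counted from the separated molecules, by 6.0 kcal/mol, both in electronic energy in the gas phase. Set against B3LYP-D3(BJ)/def2-SVP, ωB97X-D/6-311+G(d,p)//B3LYP-D3(BJ)/def2-SVP raises the barrier, counted from the separated molecules, by 6.8 kcal/mol, both in electronic energy in the gas phase.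

The continuum solvents come last, and I take one solvent at a time. Going from the gas phase to a conductor-like polarizable continuum model of acetonitrile at B3LYP-D3(BJ)/def2-SVP, in electronic energy, raises the barrier, counted from the separated molecules, by 2.1 kcal/mol, and going from the gas phase to the SMD (solvation model based on density) continuum model of acetonitrile at B3LYP-D3(BJ)/def2-SVP, in electronic energy, raises the barrier, counted from the separated molecules, by 1.8 kcal/mol. I turn to the other solvent. Going from the gas phase to a conductor-like polarizable continuum model of toluene at B3LYP-D3(BJ)/def2-SVP, in electronic energy, raises the barrier, counted from the separated molecules, by 1.1 kcal/mol, and going from the gas phase to the SMD (solvation model based on density) continuum model of toluene at B3LYP-D3(BJ)/def2-SVP, in electronic energy, raises the barrier, counted from the separated molecules, by 1.3 kcal/mol.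

Where does the step lead? The step has a reaction energy of -10.9 kcal/mol in electronic energy between the minima at the two ends of the path at B3LYP-D3(BJ)/def2-SVP in the gas phase. It also has a reaction energy of -18.3 kcal/mol in electronic energy between the minima at the two ends of the path at ωB97M-V/def2-TZVP//B3LYP-D3(BJ)/def2-SVP in the gas phase.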